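`[C:5]([c:1]1ccc(c[cH:7]1)-n1ccnc1)(=[O:2])[N:3]([CH2:6]CN(CC)CC)[c:4]1c2c(ccc1)cccc2`

The part that moves here is C5-N3, the link between the carbonyl carbon C5 and the amide nitrogen N3. Here is the whole molecule: `[C:5]([c:1]1ccc(c[cH:7]1)-n1ccnc1)(=[O:2])[N:3]([CH2:6]CN(CC)CC)[c:4]1c2c(ccc1)cccc2`. The motion is a turn around the bond from carbon to nitrogen of an N-aryl amide. On the nitrogen end, N3 carries C6, the methylene at the head of a chain ending in a diethylamino group, and C4, a ring carbon at the alpha position of a naphthalene. On the carbonyl end, C5 carries O2 and C1. C1 belongs to a benzene ring with C7 beside it and an imidazole, attached through its own nitrogen, on the ring carbon across from C1. OrbMol v2 (a neural network potential) gave energies and structures. The drawing leaves several things open. Which group sits on the side of O2 before and after the turn? How far does C5-N3 stretch on the way over? Does N3 keep its shape during the crossing? Does the benzene ring on C1 stay still or join in? What does the crossing cost, and do the two ends sit level? Take the groups on N3 first. The side of O2 is held by C6 at the start and by C4 at the end. The torsion O2-C5-N3-C6 reads 73° at the saddle point, against about 0° at the start and about 165° at the end. The torsion angle O2-C5-N3-C4 reads -65° at the saddle point, against about -160° at the start and about 0° at the end. At the saddle point both groups on N3 lean toward O2, one on each face of the carbonyl plane. Now the bonds and the nitrogen. At the saddle point C5-N3 comes to 1.43 Å; it is 1.37 Å at the start and 1.37 Å at the end. The total of the bond angles around N3 moves from 357° through about 345° in the transition state to 358°. Just one of the two ways over the top was followed. C5-O2 stands at 1.21 Å at the saddle point, against 1.22 Å at the start and 1.22 Å at the end. C5-C1 is 1.50 Å at the start, 1.49 Å at the transition state and 1.51 Å at the end. OrbMol v2 imitates ωB97M-V/def2-TZVPD. Then the benzene ring. A turn about C5-C1 comes with the motion. At the start the departure from flat about C5-C1 is about 40°, at the saddle point about 10°, at the end about 70°. The scale is gas-phase electronic energy, from the starting form. The whole motion costs a climb of 16.1 kcal/mol to the saddle point. The path was traced from a single starting conformer. The same saddle point also sets a barrier of 11.9 kcal/mol for the way back. Counted from the start, the final form is 4.2 kcal/mol higher.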